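Start with what sits on the reacting atoms. In `C[C:8](=[CH2:4])[NH2:9]`, C8 carries a methyl group and the amino nitrogen N9, and it is double-bonded to the methylene end C4; N9 bears H9 and one other hydrogen. In `C/[N:6]=[CH:5]/O`, C5 carries a hydroxyl group and one hydrogen and is double-bonded to N6, which carries a methyl group. The product as drawn is `[H]/[N:9]=[C:8](\C)[CH2:4][CH:5](O)[NH:6]C`.

The steps classed with this one are steps that start from two molecules, taken from a public data set and computed anew; they share one pattern of bonds with it: a carbon-carbon bond forms, a hydrogen-nitrogen bond forms, a hydrogen-nitrogen bond breaks, a carbon-nitrogen single bond becomes a double bond, a carbon-carbon double bond becomes a single bond and a carbon-nitrogen double bond becomes a single bond. Membership goes by the changing bonds and by which of them share an atom, not by what else the molecules bear; the largest member has 10 non-hydrogen atoms.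

One partner is an alkene with an amino group on one of its carbons; the other is an imine with a hydroxyl group on its carbon. C5-C4 forms, and C8-C4 drops to a single bond. N9-H9 breaks and N6-H9 forms, which hands H9 from one nitrogen to the other. C8-N9 rises to a double bond, and C5-N6 drops to a single bond. At the saddle point the reacting atoms form a ring of six atoms. In the product, C4 is a methylene group linking the imine carbon C8 to C5, which bears the hydroxyl group, one hydrogen and N6; N6 bears its methyl group and the former H9, and N9 bears one hydrogen.

Geometries from B3LYP-D3(BJ)/def2-SVP; on them electronic energies in the gas phase, barriers from the separated molecules. The barrier of this step: 18.0 kcal/mol at B3LYP-D3(BJ)/def2-SVP; 24.6 kcal/mol at ωB97M-V/def2-TZVP; the move, +6.6 kcal/mol. The 34 steps of its class computed alike show +8.2 kcal/mol in the median for that change, eight of ten between +6.6 kcal/mol and +9.2 kcal/mol: this step lies at the lower edge of that span. Take the barrier at B3LYP-D3(BJ)/def2-SVP of a next step computed alike and add the median of its class; the barrier at ωB97M-V/def2-TZVP should lie within 1.6 kcal/mol of that: of the steps counted, eight of ten or more bear that out. On this step itself the barrier at B3LYP-D3(BJ)/def2-SVP lies 6.6 kcal/mol from the one at ωB97M-V/def2-TZVP; the median added brings it to 26.2 kcal/mol, 1.6 kcal/mol away: within the allowance. This step is itself among the 34 steps counted.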